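Student: How high is the barrier of this step between ethanol and the aldehyde, and does the number depend on the level of theory?

Tutor: Start with the bonds in the step `C[CH2:9][OH:8].CC(C)(C)[CH:4]=[O:1]>>CC(C)(C)[CH:4]([O:1][CH2:9]C)[OH:8]`: C4-O8 and O1-C9 form, C9-O8 breaks, and C4-O1 drops to a single bond. Now read the labels off the structures. O8 is the hydroxyl oxygen of ethanol and keeps its hydrogen, C9 is the methylene carbon of the ethyl group, C4 is the carbonyl carbon that carries the tert-butyl group, and O1 is the carbonyl oxygen. The ethyl group ends up on O1, and the hydroxyl group ends up on C4. At the saddle point the reacting atoms form a ring of four atoms: C4, O1, C9 and O8. That saddle point and the minima on both sides were optimised at B3LYP-D3(BJ)/def2-SVP, and each other level is a single point on those geometries.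

Two questions are open. How high does the saddle point stand above the separated molecules? How far does that number differ from level to level?

For the energies, the level is B3LYP-D3(BJ)/def2-SVP in the gas phase and the energies are given in electronic energy, unless something else is named; a barrier is counted from the separated molecules. On the optimised structures, the calculation gives a 57.9 kcal/mol barrier in electronic energy above the separated molecules at B3LYP-D3(BJ)/def2-SVP in the gas phase. One single point leaves the dispersion term out of the energy. Its result is a 63.6 kcal/mol barrier in electronic energy above the separated molecules at B3LYP/def2-SVP//B3LYP-D3(BJ)/def2-SVP in the gas phase. At B3LYP-D3(BJ)/def2-SVP, in electronic energy, the D3(BJ) dispersion term lowers the barrier, counted from the separated molecules, by 5.7 kcal/mol. The remaining single point changes the functional and the basis set in one move. This single point yields a 66.0 kcal/mol barrier in electronic energy above the separated molecules at M06-2X/def2-TZVP//B3LYP-D3(BJ)/def2-SVP in the gas phase. Going from B3LYP-D3(BJ)/def2-SVP to M06-2X/def2-TZVP//B3LYP-D3(BJ)/def2-SVP, in electronic energy in the gas phase, raises the barrier, counted from the separated molecules, by 8.2 kcal/mol.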